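What has to change before `C=CC(C)C(=O)NO` can become `CC=C=O` and `C=CNO`? The labelled reaction is `C=[CH:4][CH:9](C)[C:6](=[O:1])[NH:7]O>>C[CH:9]=[C:6]=[O:1].C=[CH:4][NH:7]O`. N7-C4 forms. C9-C4 breaks, and N7-C6 breaks. The drawn structures also show that C9-C6 rises to a double bond, which leaves C9, C6 and O1 as the cumulated chain of one fragment. The vinyl carbon C4 ends up on the nitrogen N7, which keeps its hydroxyl group. The methyl group stays on C9 throughout.

What does the saddle point look like? Four of the five labelled atoms, N7, C4, C9 and C6, form a ring there, and O1 stands outside that ring, joined to C6.

Where do the structures come from? The saddle point and the minima on both sides of it were optimised at B3LYP-D3(BJ)/def2-SVP in the gas phase. Each further level is a single point on those geometries. A sceptic then has three things to ask. How does the barrier of this step differ when the level is changed? What does the dispersion term contribute? How high is the barrier at each level?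

Before any energy can be quoted, the convention must be fixed: energies are given in electronic energy at B3LYP-D3(BJ)/def2-SVP in the gas phase, unless something else is named, and a barrier is counted from the minimum at the reactant end of the path.

Start with the dispersion term, the one thing that separates the geometry's own level from its nearest neighbour. In this case, at B3LYP-D3(BJ)/def2-SVP, in electronic energy, the D3(BJ) dispersion term moves the barrier, counted from the minimum at the reactant end of the path, by 0.5 kcal/mol, which counts as about the same.

Next comes a level with another name and another basis set. Here, going from B3LYP-D3(BJ)/def2-SVP to M06-2X/def2-TZVP//B3LYP-D3(BJ)/def2-SVP, in electronic energy in the gas phase, moves the barrier, counted from the minimum at the reactant end of the path, by 0.7 kcal/mol, which counts as about the same.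

The remaining level is taken in the same way. For it, going from B3LYP-D3(BJ)/def2-SVP to ωB97M-V/def2-TZVP//B3LYP-D3(BJ)/def2-SVP, in electronic energy in the gas phase, moves the barrier, counted from the minimum at the reactant end of the path, by 0.9 kcal/mol, which counts as about the same.

With the shifts told, what are the barriers themselves? In the order just used, on the geometries optimised at B3LYP-D3(BJ)/def2-SVP, the saddle point's and those of the minima on both sides, the barrier in electronic energy above the minimum at the reactant end of the path in the gas phase comes to 86.8 kcal/mol at B3LYP-D3(BJ)/def2-SVP, 87.2 kcal/mol at B3LYP/def2-SVP, 87.4 kcal/mol at M06-2X/def2-TZVP and 87.6 kcal/mol at ωB97M-V/def2-TZVP.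

One question is still open: what separates the two ends of the path in energy? At the geometry's own level the calculation finds a 34.7 kcal/mol reaction energy in electronic energy between the minima at the two ends of the path at B3LYP-D3(BJ)/def2-SVP in the gas phase. With the dispersion term left out, the result is a 32.8 kcal/mol reaction energy in electronic energy between the minima at the two ends of the path at B3LYP/def2-SVP//B3LYP-D3(BJ)/def2-SVP in the gas phase. The third level in the order yields a 34.5 kcal/mol reaction energy in electronic energy between the minima at the two ends of the path at M06-2X/def2-TZVP//B3LYP-D3(BJ)/def2-SVP in the gas phase. The fourth level returns a 35.4 kcal/mol reaction energy in electronic energy between the minima at the two ends of the path at ωB97M-V/def2-TZVP//B3LYP-D3(BJ)/def2-SVP in the gas phase.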